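Let us start with what the drawing shows. One partner is `COc1ccc([C:2]#[N+:1][CH2-:3])cc1`: a three-atom chain C2, N1, C3, with a para-methoxyphenyl ring on C2, a formal positive charge on N1, and a methylene end C3 that carries the formal negative charge. The other partner is `CS[C:5]#[CH:7]`: an alkyne whose carbon C5 bears a methylthio group, while C7 bears only hydrogen.

In the product `COc1ccc([C:2]2=[N:1][CH2:3][C:5](SC)=[CH:7]2)cc1` we see a five-membered ring made of C2, N1, C3, C5 and C7. Two bonds form to close it. C2-C7 forms between the aryl-bearing carbon and the unsubstituted alkyne carbon. C3-C5 forms between the methylene end and the sulfur-bearing carbon. The alkyne bond C7-C5 drops to a double bond as drawn, and so does the C2-N1 triple bond.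

What do we want to know? How high is the saddle point for this ring closure, and what is the energy of the ring relative to the two free partners? And how far does the answer depend on the level we ask?

We fix our convention before any number goes on the board: the level is B3LYP-D3(BJ)/def2-SVP in the gas phase and the energies are given in electronic energy, unless something else is named; a barrier is counted from the separated molecules. All geometries, saddle point and minima, come from that level, and every other level is a single point on them.

For the geometry's own level the calculation finds a 2.0 kcal/mol barrier in electronic energy above the separated molecules at B3LYP-D3(BJ)/def2-SVP in the gas phase. Alongside it stands a reaction energy of -96.5 kcal/mol in electronic energy between the separate, relaxed molecules of the two sides at B3LYP-D3(BJ)/def2-SVP in the gas phase.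

Now we keep the basis set and take the next name. Here we obtain a 1.0 kcal/mol barrier in electronic energy above the separated molecules at PBE0-D3(BJ)/def2-SVP//B3LYP-D3(BJ)/def2-SVP in the gas phase, and with it a reaction energy of -107.3 kcal/mol in electronic energy between the separate, relaxed molecules of the two sides at PBE0-D3(BJ)/def2-SVP//B3LYP-D3(BJ)/def2-SVP in the gas phase.

Next on our board comes a 5.1 kcal/mol barrier in electronic energy above the separated molecules at M06-2X/6-311+G(d,p)//B3LYP-D3(BJ)/def2-SVP in the gas phase. As for the shift, set against B3LYP-D3(BJ)/def2-SVP, M06-2X/6-311+G(d,p)//B3LYP-D3(BJ)/def2-SVP raises the barrier, counted from the separated molecules, by 3.1 kcal/mol, both in electronic energy in the gas phase. The ring closure there has a reaction energy of -96.7 kcal/mol in electronic energy between the separate, relaxed molecules of the two sides at M06-2X/6-311+G(d,p)//B3LYP-D3(BJ)/def2-SVP in the gas phase.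

The remaining entry is a 5.2 kcal/mol barrier in electronic energy above the separated molecules at ωB97M-V/def2-TZVP//B3LYP-D3(BJ)/def2-SVP in the gas phase, with a reaction energy of -98.9 kcal/mol in electronic energy between the separate, relaxed molecules of the two sides at ωB97M-V/def2-TZVP//B3LYP-D3(BJ)/def2-SVP in the gas phase. For this entry, set against B3LYP-D3(BJ)/def2-SVP, ωB97M-V/def2-TZVP//B3LYP-D3(BJ)/def2-SVP raises the barrier, counted from the separated molecules, by 3.2 kcal/mol, both in electronic energy in the gas phase.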